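`COC(=O)[N-:5][N+:9](C)=[CH2:4].Fc1ccc([C:6]#[CH:3])cc1>>COC(=O)[N:5]1[N:9](C)[CH2:4][C:6](c2ccc(F)cc2)=[CH:3]1`

`COC(=O)[N-:5][N+:9](C)=[CH2:4].CC(C)[C:6]#[CH:3]>>COC(=O)[N:5]1[N:9](C)[CH2:4][C:6](C(C)C)=[CH:3]1`

The two reactions shown share their class: either one, taken from left to right as drawn, is a 1,3-dipolar cycloaddition of an azomethine imine to an alkyne.

Both the 4-fluorophenyl member and the isopropyl member start from the same azomethine imine on the left-hand side. Its methylene carbon C4 is double-bonded to N9, which carries a methyl group and the formal positive charge. N9 is bonded to N5, which carries the formal negative charge and the methyl ester group. Beside it stands a terminal alkyne in each member, with a triple bond between C3, which bears a hydrogen, and C6.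

The right-hand side of each reaction is one uncharged molecule with a five-membered ring. That ring runs from N5 through N9, C4, C6 and C3 back to N5. Two bonds are new on the right-hand side: C4-C6 and N5-C3. No pair of atoms loses its bond entirely: C4-N9 drops to a single bond, and C6-C3 is a double bond where the left-hand side has a triple bond. The two formal charges are gone.

The one group that is changed stands on C6: a 4-fluorophenyl ring in the 4-fluorophenyl member, an isopropyl group in the isopropyl member. On the left-hand side it sits directly on one end of the triple bond. On the right-hand side it sits directly on the ring carbon that holds the new bond to C4 and the double bond to C3. The fluorine of the 4-fluorophenyl member sits on the benzene carbon opposite the one bonded to C6.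

For both members the reaction energy is taken between the separate, relaxed molecules of the two sides, right-hand side less left-hand side; structures are not part of the comparison: reactants and products are the gas-phase ones in both media; the level B3LYP-D3(BJ)/def2-SVP and electronic energy are common to the four reaction energies; two reaction energies within 1.0 kcal/mol of each other are too close to call; otherwise the more negative one is named as the lower.

In the gas phase, -69.4 kcal/mol is computed as the reaction energy of the 4-fluorophenyl member, -67.9 kcal/mol as that of the isopropyl member: the 4-fluorophenyl member is lower in reaction energy by 1.5 kcal/mol.

Taken in a conductor-like polarizable continuum model of acetonitrile, the reaction energy is -64.0 kcal/mol in the 4-fluorophenyl member's case and -62.0 kcal/mol in the isopropyl member's, so that the 4-fluorophenyl member lies 2.0 kcal/mol lower.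

The difference, the isopropyl member's reaction energy less the 4-fluorophenyl member's, is itself a reaction energy: that of a formal exchange, the isopropyl member's reaction run forwards and the 4-fluorophenyl member's run backwards.

From the gas phase to the conductor-like model of acetonitrile, +5.4 kcal/mol is the shift of the 4-fluorophenyl member's reaction energy and +5.9 kcal/mol that of the isopropyl member's; with its sign, the difference is +1.5 kcal/mol before and +2.0 kcal/mol after the change, 0.5 kcal/mol apart.

In this class, where 263 pairs of 257 reactions are counted, this change of medium shifts a reaction energy by 5.7 kcal/mol and the difference within a pair by 0.6 kcal/mol, median sizes; in eight pairs out of ten the difference changes by at most 1.3 kcal/mol; 197 pairs can be ranked in the gas phase, and in the conductor-like model of acetonitrile the ranking is unchanged in 179, reversed in none and lost, as too close, in 18; this pair is one of the pairs counted for the class.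

For one more pair from the class, take the difference as it stands in the gas phase and use that value in the conductor-like model of acetonitrile: eight pairs out of ten stay within 1.3 kcal/mol; the lower member stays the lower in 179 of 197 pairs that can be ranked; single reaction energies are shifted at least twice as much, 5.7 kcal/mol against 0.6 kcal/mol in the median; the 1.3 kcal/mol reflects how the differences scatter, not how accurate the continuum model is.

The rule, applied to this pair, misses by 0.5 kcal/mol, within the 1.3 kcal/mol allowed; and the 4-fluorophenyl member keeps the lower reaction energy from the gas phase to the conductor-like model of acetonitrile.

How often such an estimate holds was counted on some computed cases of the class; for further cases it may hold less often.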